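`c1cc([C@@H:2]([CH:5]=[CH2:1])[S:8][C:7]#[N:9])co1`

A: C2 carries three groups besides its hydrogen: a furan ring, the sulfur S8 and a vinyl group, which is C5 with the methylene end C1. S8 bears the cyano group, where C7 is joined to N9 by a triple bond. N9 ends one arm and C1 ends the other.

B: Write out the step.

A: `c1cc([C@@H:2]([CH:5]=[CH2:1])[S:8][C:7]#[N:9])co1>>c1cc(/[CH:2]=[CH:5]\[CH2:1][N:9]=[C:7]=[S:8])co1`.

B: And its name?

A: The step drawn here, read from left to right, is a [3,3]-sigmatropic rearrangement of an allylic cyanate or thiocyanate to an isocyanate or isothiocyanate.

B: Which bonds does that touch?

A: N9-C1 forms and S8-C2 breaks. C2-C5 rises to a double bond, C5-C1 drops to a single bond, C7-N9 drops to a double bond, and C7-S8 rises to a double bond. The reacting atoms form a ring of six atoms at the transition state.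

B: From the structures alone, what would one expect of the path?

A: The forecaster reasoned that one cyclic transition state would carry the whole shift, with no intermediate. It argued that the carbon-sulfur bond would be long and weak, and that the furan ring on C2 should help carry charge as that bond loosened. It reasoned that the nitrogen would be a reluctant nucleophile while still in the cyano group. The forecaster concluded that S8-C2 should change ahead of N9-C1. It judged that a shift releasing energy should have no late transition state, and that the transition state should be central. The forecaster expected the furan ring on C2 to trim the barrier somewhat.

B: Then to the calculation. On what footing do its numbers stand?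

A: Unless the sentence names something else, read every energy as electronic energy at B3LYP-D3(BJ)/def2-SVP in the gas phase and every barrier as measured from the minimum at the reactant end of the path. Charges are IAO charges and bond orders are Wiberg bond orders in the IAO basis.

B: Where do N9-C1 and S8-C2 stand near the start of the stretch?

A: 2% of the way along the stretch of the path in which the bonds change, the electronic energy at B3LYP-D3(BJ)/def2-SVP in the gas phase lies 4.3 kcal/mol above the minimum at the reactant end of the path; N9-C1 measures 2.98 Å (bond order 0.02), S8-C2 measures 2.03 Å (0.78).

B: And the same two bonds farther along?

A: 54% of the way along that stretch, the energy lies at 13.6 kcal/mol; N9-C1 measures 2.30 Å (bond order 0.22), S8-C2 measures 2.73 Å (0.25). The point at 54% of that stretch is not the path's end: its energy stands 29.6 kcal/mol above the minimum at the product end of the path. The step has a -16.0 kcal/mol reaction energy at B3LYP-D3(BJ)/def2-SVP in the gas phase, in electronic energy, between the minima at the two ends of the path.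

B: Where does the transition state lie?

A: 54% of the stretch of the path in which the bonds change lies before the transition state.

B: How far have the two bonds come there?

A: The blind forecast that the transition state would be central holds: the two forming and breaking bonds have made 47% of their change in bond order at the transition state, on average: by that measure (under 40% early, over 60% late) it is central; where it lies on the way, in per cent of the stretch, is another measure.

B: Do the bonds change together or one after the other?

A: The blind forecast that S8-C2 would change before N9-C1 along the path holds: along the path N9-C1 lags behind S8-C2. In the calculation, S8-C2 is half changed at 34% of the stretch of the path in which the bonds change, and N9-C1 is half changed at 73% of that stretch.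

B: How many stages are there?

A: The blind forecast that the path would run in one stage holds: the path runs in one stage.

B: How high is the barrier?

A: The climb comes out as a 23.9 kcal/mol barrier at ωB97M-V/def2-TZVP//B3LYP-D3(BJ)/def2-SVP in the gas phase, in electronic energy, above the minimum at the reactant end of the path. The path's own figure is a 13.6 kcal/mol barrier at B3LYP-D3(BJ)/def2-SVP in the gas phase, in electronic energy, above the minimum at the reactant end of the path. The blind forecast of 24.0 kcal/mol for the barrier in electronic energy above the minimum at the reactant end of the path at B3LYP-D3(BJ)/def2-SVP in the gas phase turned out 10.4 kcal/mol too high. With the geometries unchanged, a better level, ωB97M-V/def2-TZVP, gives this step a reaction energy of -7.3 kcal/mol.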